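In `C[S@:8](=[O:3])[CH2:4]/[CH:1]=[CH:7]/C1CCC1>>C[S:8][O:3][C@@H:7](C1CCC1)[CH:1]=[CH2:4]`, the bond to be made is C7-O3 and the bond to be broken is C4-S8. As drawn, from left to right, this step is a [2,3]-sigmatropic rearrangement of an allylic sulfoxide or selenoxide (the Mislow-Evans type). The reactant `C[S@:8](=[O:3])[CH2:4]/[CH:1]=[CH:7]/C1CCC1` is a sulfoxide whose sulfur atom, S8, is a stereocentre bearing three groups as drawn: a methyl group, the oxygen O3 through a double bond, and the methylene carbon C4. C4 links S8 to a carbon-carbon double bond between C1 and C7, which is drawn trans, with C4 and the cyclobutyl ring on opposite sides. C1 bears one hydrogen and stands between C4 and C7. C7 bears one hydrogen and the cyclobutyl ring, a four-membered carbocycle attached through one ring carbon; none of its ring bonds changes. O3 and C7 stand at the two ends of the chain O3, S8, C4, C1, C7. At the saddle point these five reacting atoms form a ring. Besides the two bonds named at the start, three bonds change their order. C1-C4 rises to a double bond, C7-C1 drops to a single bond, and S8-O3 drops to a single bond. The product `[CH2:4]=[CH:1][C@@H:7]([O:3][S:8]C)C1CCC1` is a sulfenate ester, with the new chain S8, O3, C7. S8 now bears the methyl group and O3; C7 is a new stereocentre bearing O3, one hydrogen, the cyclobutyl ring and a vinyl group made up of C1 and the terminal methylene carbon C4. Gas phase, electronic energies, barriers from the reactant at its lowest located minimum; the geometries come from B3LYP-D3(BJ)/def2-SVP. The barrier of this step: 12.6 kcal/mol at B3LYP-D3(BJ)/def2-SVP; 19.0 kcal/mol at B3LYP-D3(BJ)/def2-TZVP; the move, +6.4 kcal/mol. The class's own record, 114 steps computed alike: a median move of +5.9 kcal/mol, eight of ten from +2.4 kcal/mol to +7.3 kcal/mol: this step lies inside that span. What to allow for on a next step of this class computed alike: 3.5 kcal/mol around the barrier at B3LYP-D3(BJ)/def2-SVP with the class's median added, as in eight of ten or more of these steps. On this step itself 12.6 kcal/mol with the median added gives 18.5 kcal/mol, 0.5 kcal/mol from the 19.0 kcal/mol at B3LYP-D3(BJ)/def2-TZVP: within that allowance; without the median added the miss is 6.4 kcal/mol; this step is one of the 114 steps counted.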